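`Fc1ccc([C:5]#[N+:7][CH2-:4])cc1.c1cc(C[C:9]#[CH:2])co1>>Fc1ccc([C:5]2=[N:7][CH2:4][CH:2]=[C:9]2Cc2ccoc2)cc1`

`Fc1ccc([C:5]#[N+:7][CH2-:4])cc1.COCC[C:9]#[CH:2]>>COCC[C:9]1=[CH:2][CH2:4][N:7]=[C:5]1c1ccc(F)cc1`

Each of the two reactions drawn here, read from left to right, is a 1,3-dipolar cycloaddition of a nitrile ylide to an alkyne.

One group is swapped between the two drawings: the 3-furyl member has a 3-furyl group on the alkyne where the methoxymethyl member has a methoxymethyl group. The 3-furyl group is a five-membered ring of four carbons and one oxygen, attached through a ring carbon that is not bonded to the oxygen. The methoxymethyl group is an open chain: a methylene carbon carrying an oxygen, with a methyl on that oxygen. In both members the group hangs on a methylene carbon, and that methylene is bonded to C9. The group itself stands further off from the reacting atoms, one atom removed from C9.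

Everything else is common to the two. The nitrile ylide has a para-fluorophenyl ring on C5. C5 is joined by a triple bond to N7, which carries the positive charge, and N7 is bonded to C4, a methylene end with the negative charge. The alkyne ends in C2, which holds one hydrogen, and C9 is its inner carbon. Two bonds form, C5-C9 and C4-C2, and no bond breaks as drawn. C9-C2 is drawn triple in the alkyne and double in the product, and C5 and N7 are joined by a double bond in the product.

Each product is a five-membered ring with one nitrogen in it. Around the ring the atoms run C5, N7, C4, C2, C9. C4 stays a methylene, C5 keeps the para-fluorophenyl ring, and C9 keeps the methylene that bears the changed group.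

Every barrier below is computed at B3LYP-D3(BJ)/def2-SVP in the gas phase; two barriers that lie 1.0 kcal/mol or less apart count as too close to call; a barrier means, for both members, the height above the separated molecules; each structure is optimised at B3LYP-D3(BJ)/def2-SVP, and the harmonic frequencies are computed on it at the same level; the free energies are for 298.15 K, each molecule taken as an ideal gas at 1 atm; the free energy, unlike the electronic energy, counts that two separate molecules give up free motion to reach one saddle point.

The barriers in electronic energy are 3.7 kcal/mol for the 3-furyl member and 6.2 kcal/mol for the methoxymethyl member; the 3-furyl member's is the lower by 2.5 kcal/mol.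

The 3-furyl member comes to a barrier of 17.6 kcal/mol in free energy, the methoxymethyl member to one of 19.9 kcal/mol: the 3-furyl member has the lower barrier, by 2.3 kcal/mol.

The 3-furyl member's barrier moves by +13.9 kcal/mol from electronic energy to free energy, the methoxymethyl member's by +13.7 kcal/mol; taken as the methoxymethyl member's barrier less the 3-furyl member's, the gap is +2.5 kcal/mol in electronic energy and +2.3 kcal/mol in free energy, a move of 0.2 kcal/mol.

Across 164 counted pairs of 191 reactions in this class, a barrier's move has a median size of 12.4 kcal/mol, a gap's move one of 0.5 kcal/mol, and eight of ten gaps move by no more than 1.1 kcal/mol; the order that is called in electronic energy, in 113 pairs, stands in free energy in 100, is turned round in 1 and is too close to call in 12; the count takes in this pair too.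

Where a further pair of the class comes in, the gap in electronic energy stands for the gap in free energy, give or take 1.1 kcal/mol in eight cases of ten; the barriers themselves move at least twice as far: 12.4 kcal/mol in the median against 0.5 kcal/mol; the 1.1 kcal/mol comes from the spread of the gaps' moves and says nothing of the error of the harmonic treatment.

For this pair the gap's move is 0.2 kcal/mol: within the 1.1 kcal/mol that covers eight cases of ten; the 3-furyl member has the lower barrier in electronic energy and in free energy alike: the order holds.

How often such an estimate holds was counted on some computed cases of the class; for further cases it may hold less often.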